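Which bonds have to be made and broken in `O=[c:6]1[o:5][c:4](-c2ccc(Br)cc2)[n:2][s:7]1>>O=[C:6]=[O:5].Brc1ccc([C:4]#[N+:2][S-:7])cc1`? As drawn, from left to right, this step is a loss of carbon dioxide from a 1,3,4-oxathiazol-2-one to a nitrile sulfide.

What is the reactant? It is a single neutral molecule built on a five-membered ring. Going round the ring, C4 is joined to N2, N2 to S7, S7 to C6, C6 to O5, and O5 back to C4.

What sits on these ring atoms? C6 carries an exocyclic carbonyl oxygen, which gives it three neighbours: S7, O5 and that oxygen. C4 carries a phenyl ring with a bromine para to the point of attachment, and with localised bonds drawn, it shares a double bond with N2. N2, S7 and O5 carry no substituent.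

Which bonds are lost? Two bonds break and none forms: C4-O5 breaks, and S7-C6 breaks. These two cuts divide the ring into two fragments. One holds C6, O5 and the carbonyl oxygen. The other holds C4, N2 and S7, still linked through the nitrogen-sulfur bond, along with the bromophenyl group.

What is new in the products? In `O=[C:6]=[O:5]`, C6-O5 rises to a double bond, and C6 now bears two doubly bonded oxygens. In `[S-:7][N+:2]#[C:4]c1ccc(Br)cc1`, C4-N2 is drawn as a triple bond, N2 bears a formal positive charge, and S7 bears a formal negative charge, with N2 as its one neighbour.

Both barriers are electronic energies in the gas phase, counted from the reactant at its lowest located minimum, on geometries from B3LYP-D3(BJ)/def2-SVP. +1.1 kcal/mol: by so much this step's barrier moves from M06-2X/def2-TZVP, 41.0 kcal/mol, to ωB97M-V/def2-TZVP, 42.1 kcal/mol. The class's own record, 170 steps computed alike: a median move of +1.1 kcal/mol, eight of ten from +0.7 kcal/mol to +1.2 kcal/mol: this step lies inside that span. What to allow for on a next step of this class computed alike: 0.4 kcal/mol around the barrier at M06-2X/def2-TZVP with the class's median added, as in eight of ten or more of these steps. For this step the sum is 42.1 kcal/mol and the barrier at ωB97M-V/def2-TZVP 42.1 kcal/mol: 0.0 kcal/mol apart, within the allowance; with nothing added the two barriers lie 1.1 kcal/mol apart; this step is one of the 170 steps counted.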